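`C=C/[CH:5]=[N+:6](/C)[O-:4].C1COC([C:1]#[N:7])O1>>C=C[C@@H:5]1[N:6](C)[O:4][C:1](C2OCCO2)=[N:7]1`

`C=C/[CH:5]=[N+:6](/C)[O-:4].c1coc([C:1]#[N:7])n1>>C=C[C@@H:5]1[N:6](C)[O:4][C:1](c2ncco2)=[N:7]1`

The two reactions drawn here belong to one class: read from left to right, each is a 1,3-dipolar cycloaddition of a nitrone to a cyano group.

The single change between the two structures is the group on C1: the 1,3-dioxolan-2-yl member bears a saturated ring of five atoms with two oxygen atoms, the oxazol-2-yl member a ring of five atoms with one oxygen atom, one nitrogen atom and two ring double bonds. In each, the ring is attached through its carbon atom bonded to both heteroatoms. The nitrone is the same molecule in both reactions: C5 carries a vinyl group and is double-bonded to N6, N6 carries a methyl group and the formal positive charge, and O4, bound to N6, carries the formal negative charge. The reacting unit of the partner is the cyano group, with C1 triply bonded to N7. In both members C5-N7 forms and O4-C1 forms, C5-N6 drops to a single bond, and N7-C1 becomes a double bond; no bond breaks outright. The varied group stands directly on C1, an atom that gains a bond to O4. Each product holds a neutral ring of five atoms, C5, N7, C1, O4 and N6, with the methyl group on N6, the vinyl group on C5 and the varied group on C1.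

All barriers here come from one level, B3LYP-D3(BJ)/def2-SVP, in the gas phase; the two barriers have the same kind of zero: the separated molecules; no lower barrier is named where the two lie within 1.0 kcal/mol; both kinds of energy rest on the geometries computed at B3LYP-D3(BJ)/def2-SVP, and the harmonic frequencies are computed there too; for the free energies every molecule counts as an ideal gas at 1 atm and 298.15 K; the free energy, unlike the electronic energy, counts that two separate molecules give up free motion to reach one saddle point.

The 1,3-dioxolan-2-yl member comes to a barrier of 9.8 kcal/mol in electronic energy, the oxazol-2-yl member to one of 11.6 kcal/mol; between the two lies a gap of 1.8 kcal/mol, the 1,3-dioxolan-2-yl member being the lower.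

In free energy the calculation gives 24.0 kcal/mol for the 1,3-dioxolan-2-yl member and 25.2 kcal/mol for the oxazol-2-yl member; the 1,3-dioxolan-2-yl member's is the lower by 1.2 kcal/mol.

From electronic energy to free energy the 1,3-dioxolan-2-yl member's barrier moves by +14.2 kcal/mol and the oxazol-2-yl member's by +13.6 kcal/mol; the gap, the oxazol-2-yl member's barrier less the 1,3-dioxolan-2-yl member's, goes from +1.8 kcal/mol to +1.2 kcal/mol: a move of 0.6 kcal/mol.

For the 36 pairs counted in this class, which 31 reactions make up, the median size of a barrier's move is 14.0 kcal/mol, that of a gap's move 0.3 kcal/mol; 0.6 kcal/mol or less is the move of eight gaps in ten; where the gap is called in electronic energy, in 26 pairs, the order holds in free energy in 25, turns in none and is too close to call in 1; this pair is among those counted.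

Should a further pair of this class come up, the gap in free energy is usually found within 0.6 kcal/mol of the gap in electronic energy; a single barrier is another matter: its median move, 14.0 kcal/mol, is at least twice the gap's, 0.3 kcal/mol; how true the harmonic treatment is lies outside these numbers.

The gap of this pair moves by 0.6 kcal/mol, which lies within the 0.6 kcal/mol that covers eight cases of ten; the pair's order holds: the 1,3-dioxolan-2-yl member has the lower barrier in electronic energy and in free energy.

How often such an estimate holds was counted on some computed cases of the class; for further cases it may hold less often.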